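`c1ccc([C:5]2=[CH:4][C:8](=[O:3])[C:7](=[O:9])[O:10]2)c(C2OCCO2)c1>>c1ccc([C:5]([CH:4]=[C:8]=[O:3])=[O:10])c(C2OCCO2)c1.[C-:7]#[O+:9]`

`Fc1cc(F)cc(-c2ccccc2[C:5]2=[CH:4][C:8](=[O:3])[C:7](=[O:9])[O:10]2)c1>>Fc1cc(F)cc(-c2ccccc2[C:5]([CH:4]=[C:8]=[O:3])=[O:10])c1.[C-:7]#[O+:9]`

The two reactions drawn here belong to one class: read from left to right, each is a loss of carbon monoxide from a furan-2,3-dione to an alpha-oxoketene.

Same in both the 1,3-dioxolan-2-yl member and the 3,5-difluorophenyl member: a five-membered ring of O10, C5, C4, C8 and C7. C7 is the lactone carbonyl carbon, bearing O9 and bonded to the ring oxygen O10. C8 is the neighbouring ketone carbon, bearing O3. C4 carries the ring's one hydrogen and is double-bonded to C5, and C5 carries a benzene ring.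

Two bonds break, O10-C7 and C7-C8, and the ring opens into a chain. No new bond joins atoms that were apart. C4-C5 drops to a single bond, C8-C4 rises to a double bond, O10-C5 rises to a double bond, and C7-O9 rises to a triple bond. C5 ends up as a ketone carbon bearing O10, linked through C4 to C8, and C8 with O3 is the ketene end. C7 and O9 come off as carbon monoxide, the second product. The benzene ring stays on C5.

The one change is the group on the benzene carbon ortho to the carbon bonded to C5. In the 1,3-dioxolan-2-yl member it is a saturated five-membered ring with two oxygens, attached through the carbon between them. In the 3,5-difluorophenyl member it is a second benzene ring, attached directly, with a fluorine on each position meta to that link. In both members the group stands further off: on no reacting atom, and next to none.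

One set of geometries, from the gas phase, serves both media; the barriers are given in electronic energy, all of them at B3LYP-D3(BJ)/def2-SVP; either member's barrier starts from the reactant at its lowest located minimum; a gap is called only where it is larger than 1.0 kcal/mol.

The 1,3-dioxolan-2-yl member comes to a barrier of 29.9 kcal/mol in the gas phase, the 3,5-difluorophenyl member to one of 28.7 kcal/mol; the gap is 1.2 kcal/mol, and the lower barrier is the 3,5-difluorophenyl member's.

For the 1,3-dioxolan-2-yl member the barrier in a conductor-like polarizable continuum model of acetonitrile is 32.9 kcal/mol, for the 3,5-difluorophenyl member it is 31.4 kcal/mol: the two lie 1.5 kcal/mol apart, and the 3,5-difluorophenyl member has the lower barrier.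

The change from the gas phase to the conductor-like model of acetonitrile moves the 1,3-dioxolan-2-yl member's barrier by +3.0 kcal/mol and the 3,5-difluorophenyl member's by +2.7 kcal/mol: the gap (the 3,5-difluorophenyl member's barrier less the 1,3-dioxolan-2-yl member's) goes from -1.2 kcal/mol to -1.5 kcal/mol and so moves by 0.3 kcal/mol.

With 345 pairs of 238 reactions of this class counted, a single barrier moves by a median of 3.0 kcal/mol, the gap of a pair by a median of 0.4 kcal/mol, signs left aside; eight of ten gaps stay within 0.9 kcal/mol; among the 196 pairs with a called gap in the gas phase the order is the same in the conductor-like model of acetonitrile for 183, the other way round for none and too close to call for 13; this pair is one of those counted.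

Turning to a further pair of the class, carry the gap over from the gas phase to the conductor-like model of acetonitrile unchanged and allow 0.9 kcal/mol, which covers eight cases of ten; a single barrier is another matter: its median move, 3.0 kcal/mol, is at least twice the gap's, 0.4 kcal/mol; what is counted is what the change of medium does to a pair's gap, not the error of the continuum model.

Worked on this pair: a move of 0.3 kcal/mol, within the allowance of 0.9 kcal/mol; the order of the two holds, with the 3,5-difluorophenyl member the lower in the gas phase as in the conductor-like model of acetonitrile.

How often such an estimate holds was counted on some computed cases of the class; for further cases it may hold less often.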